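In `C[c:1]1[n:2][n:5](-c2ccncc2)[c:8](=O)[o:6]1>>C[C:1]#[N+:2][N-:5]c1ccncc1.O=[C:8]=[O:6]`, a methyl group sits on C1, a pyridine ring sits on N5 through the carbon opposite its own nitrogen, and C8 carries an exocyclic carbonyl oxygen. The step drawn here, read from left to right, is a loss of carbon dioxide from a 1,3,4-oxadiazol-2(3H)-one to a nitrile imine. The reactant `C[c:1]1[n:2][n:5](-c2ccncc2)[c:8](=O)[o:6]1` is a five-membered heterocycle with two adjacent ring nitrogens, one ring oxygen and two ring carbons. In that ring, O6 links C1 to C8, and N2 stands between C1 and N5. The product side holds two separate molecules: the nitrile imine `C[C:1]#[N+:2][N-:5]c1ccncc1` and carbon dioxide `O=[C:8]=[O:6]`. Two ring bonds break: C1-O6 and N5-C8. The atoms C8 and O6 and the carbonyl oxygen make up the carbon dioxide. No bond forms between atoms that were unconnected in the reactant. In the nitrile imine, C1-N2 is drawn as a triple bond, with a formal positive charge on N2 and a formal negative charge on N5. C1 has two neighbours there, the methyl carbon and N2, and N5 has two, N2 and the pyridine carbon. In carbon dioxide, C8-O6 is drawn as a double bond, the partner of the carbonyl bond on the same carbon. Both levels are run on one set of geometries, from B3LYP-D3(BJ)/def2-SVP; the energies are electronic, in the gas phase; a reaction energy is the difference between the separate, relaxed molecules of the two sides. This step's reaction energy reads 38.8 kcal/mol at B3LYP/def2-SVP and 43.5 kcal/mol at B3LYP-D3(BJ)/def2-SVP, a shift of +4.7 kcal/mol. For this class (111 counted steps), the shift has a median of +4.6 kcal/mol, eight of ten from +3.9 kcal/mol to +5.1 kcal/mol; this step, one of those counted, lies inside that span. On a further step of the class, add 4.6 kcal/mol to its reaction energy at B3LYP/def2-SVP to estimate the one at B3LYP-D3(BJ)/def2-SVP; the margin is 0.7 kcal/mol (how far the span above reaches from its median); what the margin covers is the shift's spread among the counted steps, not the error of either level. On this step: 38.8 kcal/mol plus 4.6 kcal/mol gives 43.4 kcal/mol; the value computed at B3LYP-D3(BJ)/def2-SVP is 43.5 kcal/mol, a gap of 0.1 kcal/mol, inside the margin.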